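The reaction `C[Se@@:6](=[O:5])[CH2:4]/[CH:9]=[CH:8]/C1CCCC1>>C[Se:6][O:5][C@@H:8](C1CCCC1)[CH:9]=[CH2:4]` starts from a selenium atom, Se6, that carries a methyl group, the oxygen O5 and the methylene carbon C4. C4 is joined to C9, and the double bond between C9 and C8 ends at C8, which carries a cyclopentyl ring. C8-O5 forms and C4-Se6 breaks. C9-C4 rises to a double bond, C8-C9 drops to a single bond, and Se6-O5 drops to a single bond. At the transition state the reacting atoms form a ring of five atoms.

As drawn, from left to right, this step is a [2,3]-sigmatropic rearrangement of an allylic sulfoxide or selenoxide (the Mislow-Evans type).

The forecaster judged that this selenoxide shift should be facile. It reasoned that the cyclopentyl group on C8 should slightly stabilise positive character developing there. The forecaster expected the step to run downhill. It reasoned that a strong new carbon-oxygen single bond should replace a weak carbon-selenium bond and that the dipolar character of the selenoxide should be relieved. It also thought that the move of the alkene to a terminal, less substituted position should trim that gain.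

The level is ωB97M-V/def2-TZVP//B3LYP-D3(BJ)/def2-SVP in the gas phase and the energies are given in electronic energy, unless something else is named; a barrier is counted from the reactant at its lowest located minimum. For the saddle point the calculation gives a 15.1 kcal/mol barrier in electronic energy above the reactant at its lowest located minimum at ωB97M-V/def2-TZVP//B3LYP-D3(BJ)/def2-SVP in the gas phase. The blind forecast of 15.0 kcal/mol for the barrier in electronic energy above the reactant at its lowest located minimum at ωB97M-V/def2-TZVP//B3LYP-D3(BJ)/def2-SVP in the gas phase lies 0.1 kcal/mol under the calculated value and counts as a hit.

The bare electronic energy is the first of several quantities. The next one gives a 14.6 kcal/mol barrier in electronic energy with zero-point energy above the reactant at its lowest located minimum at ωB97M-V/def2-TZVP//B3LYP-D3(BJ)/def2-SVP in the gas phase. The enthalpy of activation is the difference in enthalpy between saddle point and reactant, which holds the zero-point energy and the thermal energy of both on top of the electronic energy. On that scale the step has a 14.3 kcal/mol barrier in enthalpy above the reactant at its lowest located minimum at ωB97M-V/def2-TZVP//B3LYP-D3(BJ)/def2-SVP in the gas phase. Free energy brings a 15.8 kcal/mol barrier in free energy (harmonic, 1 atm) above the reactant at its lowest located minimum at ωB97M-V/def2-TZVP//B3LYP-D3(BJ)/def2-SVP in the gas phase. The treatment of the low modes then yields a 15.2 kcal/mol barrier in free energy (low modes after Grimme, 1 atm) above the reactant at its lowest located minimum at ωB97M-V/def2-TZVP//B3LYP-D3(BJ)/def2-SVP in the gas phase. With the other standard state, the harmonic treatment gives a 15.8 kcal/mol barrier in free energy (harmonic, 1 M) above the reactant at its lowest located minimum at ωB97M-V/def2-TZVP//B3LYP-D3(BJ)/def2-SVP in the gas phase, and the treatment of the low modes gives a 15.2 kcal/mol barrier in free energy (low modes after Grimme, 1 M) above the reactant at its lowest located minimum at ωB97M-V/def2-TZVP//B3LYP-D3(BJ)/def2-SVP in the gas phase.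

The functional and the basis set are the next thing to vary. Keeping the structures of the saddle point and of the minima on both sides as B3LYP-D3(BJ)/def2-SVP gave them, the barrier in electronic energy above the reactant at its lowest located minimum in the gas phase is 7.9 kcal/mol at B3LYP-D3(BJ)/def2-SVP, 10.3 kcal/mol at B3LYP-D3(BJ)/def2-TZVP, 16.6 kcal/mol at ωB97X-D/def2-TZVP and 15.1 kcal/mol at ωB97M-V/def2-TZVP. Against the level of the geometries, going from B3LYP-D3(BJ)/def2-SVP to B3LYP-D3(BJ)/def2-TZVP//B3LYP-D3(BJ)/def2-SVP, in electronic energy in the gas phase, raises the barrier, counted from the reactant at its lowest located minimum, by 2.4 kcal/mol. Likewise, going from B3LYP-D3(BJ)/def2-SVP to ωB97X-D/def2-TZVP//B3LYP-D3(BJ)/def2-SVP, in electronic energy in the gas phase, raises the barrier, counted from the reactant at its lowest located minimum, by 8.7 kcal/mol.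

Solvent comes last. For acetonitrile, going from the gas phase to a conductor-like polarizable continuum model of acetonitrile at B3LYP-D3(BJ)/def2-SVP, in electronic energy, raises the barrier, counted from the reactant at its lowest located minimum, by 2.8 kcal/mol, and going from the gas phase to the SMD (solvation model based on density) continuum model of acetonitrile at B3LYP-D3(BJ)/def2-SVP, in electronic energy, raises the barrier, counted from the reactant at its lowest located minimum, by 3.0 kcal/mol. For toluene, going from the gas phase to a conductor-like polarizable continuum model of toluene at B3LYP-D3(BJ)/def2-SVP, in electronic energy, raises the barrier, counted from the reactant at its lowest located minimum, by 1.5 kcal/mol, and going from the gas phase to the SMD (solvation model based on density) continuum model of toluene at B3LYP-D3(BJ)/def2-SVP, in electronic energy, raises the barrier, counted from the reactant at its lowest located minimum, by 1.5 kcal/mol.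

The step leads to the allylic product `C=C[C@@H](O[Se]C)C1CCCC1`. The step shows a -17.7 kcal/mol reaction energy in electronic energy between the minima at the two ends of the path at B3LYP-D3(BJ)/def2-SVP in the gas phase. The path has a -15.7 kcal/mol reaction energy in electronic energy between the minima at the two ends of the path at ωB97M-V/def2-TZVP//B3LYP-D3(BJ)/def2-SVP in the gas phase. It also has a -15.7 kcal/mol reaction energy in electronic energy between the separate, relaxed molecules of the two sides at ωB97M-V/def2-TZVP//B3LYP-D3(BJ)/def2-SVP in the gas phase. The blind forecast of -8.0 kcal/mol for the reaction energy in electronic energy between the separate, relaxed molecules of the two sides at ωB97M-V/def2-TZVP//B3LYP-D3(BJ)/def2-SVP in the gas phase lies 7.7 kcal/mol over the calculated value.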